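Notes to self on the alkyne plus the boron chloride. As drawn: `C[C:7]#[C:4]C.c1ccc2c(c1)O[B:2]([Cl:5])O2>>C/[C:7](=[C:4](\C)[Cl:5])[B:2]1Oc2ccccc2O1`. C7 and C4 are the two alkyne carbons, and each carries one methyl group. B2 carries Cl5 and two oxygens, and those oxygens tie it to a benzene ring. On the right, B2 sits on C7 and Cl5 sits on C4. C7-B2 and C4-Cl5 form, and B2-Cl5 breaks. C7-C4 is drawn triple on the left and double on the right.

As drawn, from left to right, this step is a haloboration of an alkyne, boron and the halogen adding to one side over four centres.

The forecaster reasoned that the two methyl groups would let the alkyne donate well into the empty boron orbital. It reasoned that the two oxygens would blunt the Lewis acidity of boron and make the boron-chlorine bond harder to cleave. The forecaster expected the alkyne to have to bend appreciably at a four-centre saddle point. It judged that these costs would decide the height of the barrier. For the energy of the whole step, the forecaster reasoned that a boron-chlorine bond and an alkyne pi bond would be traded for a new carbon-chlorine bond and a new carbon-boron bond. It expected the strength of the breaking boron-chlorine bond to keep the step from going dramatically downhill.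

For everything below, energies are given in electronic energy at ωB97M-V/def2-TZVP//B3LYP-D3(BJ)/def2-SVP in the gas phase, unless something else is named, and a barrier is counted from the separated molecules.

Starting from the bare electronic energy, the calculation gives a barrier in electronic energy above the separated molecules at ωB97M-V/def2-TZVP//B3LYP-D3(BJ)/def2-SVP in the gas phase that comes to 25.6 kcal/mol. The blind forecast of 30.0 kcal/mol for the barrier in electronic energy above the separated molecules at ωB97M-V/def2-TZVP//B3LYP-D3(BJ)/def2-SVP in the gas phase came out 4.4 kcal/mol too high.

Now up the ladder of energy kinds. With zero-point energy included, next comes a barrier in electronic energy with zero-point energy above the separated molecules at ωB97M-V/def2-TZVP//B3LYP-D3(BJ)/def2-SVP in the gas phase that comes to 25.9 kcal/mol. The enthalpy of activation is the difference in enthalpy between the saddle point and the starting state, the heat taken up at constant pressure on the way there. Enthalpy gives a barrier in enthalpy above the separated molecules at ωB97M-V/def2-TZVP//B3LYP-D3(BJ)/def2-SVP in the gas phase that comes to 25.4 kcal/mol. Free energy brings a barrier in free energy (harmonic, 1 atm) above the separated molecules at ωB97M-V/def2-TZVP//B3LYP-D3(BJ)/def2-SVP in the gas phase that comes to 37.3 kcal/mol. Going from electronic energy to free energy (harmonic, 1 atm) at B3LYP-D3(BJ)/def2-SVP in the gas phase raises the barrier, counted from the separated molecules, by 11.7 kcal/mol. Treating the low modes after Grimme gives a barrier in free energy (low modes after Grimme, 1 atm) above the separated molecules at ωB97M-V/def2-TZVP//B3LYP-D3(BJ)/def2-SVP in the gas phase that comes to 37.8 kcal/mol. The change of standard state brings a barrier in free energy (harmonic, 1 M) above the separated molecules at ωB97M-V/def2-TZVP//B3LYP-D3(BJ)/def2-SVP in the gas phase that comes to 35.4 kcal/mol, and with the Grimme treatment on top comes a barrier in free energy (low modes after Grimme, 1 M) above the separated molecules at ωB97M-V/def2-TZVP//B3LYP-D3(BJ)/def2-SVP in the gas phase that comes to 35.9 kcal/mol.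

All of those counts began at the separated molecules. The two partners also form a complex, which gives a second place to start. Counted from there, the step has a barrier in electronic energy above the complex of the two partners at ωB97M-V/def2-TZVP//B3LYP-D3(BJ)/def2-SVP in the gas phase that comes to 32.2 kcal/mol. The same saddle point also shows a barrier in free energy (harmonic, 1 M) above the complex of the two partners at ωB97M-V/def2-TZVP//B3LYP-D3(BJ)/def2-SVP in the gas phase that comes to 34.4 kcal/mol.

Last, where the step leads. The path shows a reaction energy in electronic energy between the minima at the two ends of the path at B3LYP-D3(BJ)/def2-SVP in the gas phase that comes to -7.8 kcal/mol. The path also has a reaction energy in electronic energy between the minima at the two ends of the path at ωB97M-V/def2-TZVP//B3LYP-D3(BJ)/def2-SVP in the gas phase that comes to -7.2 kcal/mol. The step has a reaction energy in electronic energy between the separate, relaxed molecules of the two sides at ωB97M-V/def2-TZVP//B3LYP-D3(BJ)/def2-SVP in the gas phase that comes to -14.1 kcal/mol. The blind forecast of -24.0 kcal/mol for the reaction energy in electronic energy between the separate, relaxed molecules of the two sides at ωB97M-V/def2-TZVP//B3LYP-D3(BJ)/def2-SVP in the gas phase came out 9.9 kcal/mol too low.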